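`C[C@H:3]1[CH:5]=[CH:7][CH2:4][S@:8](=O)[O:2]1`

C4-S8 and C3-O2 are the two bonds at stake in this reaction: `C[C@H:3]1[CH:5]=[CH:7][CH2:4][S@:8](=O)[O:2]1>>C/[CH:3]=[CH:5]\[CH:7]=[CH2:4].O=[S:8]=[O:2]`. As drawn, from left to right, this step is a retro-hetero-Diels-Alder loss of sulfur dioxide from a sultine to a diene. The reactant is a six-membered ring of C3, C5, C7, C4, S8 and O2, with a double bond between C5 and C7. C3 carries a methyl group and one hydrogen and is bonded to O2. C4 is a methylene group bonded to S8. S8 carries a doubly bonded oxygen outside the ring besides its link to O2, and C3 and S8 are both stereocentres as drawn. C4-S8 and C3-O2 break in the same step, and C7-C5 drops to a single bond. C4-C7 rises to a double bond, as does C5-C3, which gives a diene with a terminal methylene at C4 and the methyl group on C3, cis to C7. O2-S8 rises to a double bond, and sulfur dioxide is the second product. One level throughout, B3LYP-D3(BJ)/def2-SVP, gas phase, geometries and harmonic frequencies included; in this class one molecule passes through the saddle point; each barrier is taken from the reactant at its lowest located minimum. The energy that vibrations keep at absolute zero, the zero-point energy, differs between starting point and saddle point: that difference is added to the electronic barrier. This step has an electronic barrier of 23.9 kcal/mol; with zero-point energy it stands at 22.2 kcal/mol: a correction of -1.7 kcal/mol. The class is counted over 324 steps: their median correction is -1.7 kcal/mol, and four in five of them fall between -1.9 kcal/mol and -1.5 kcal/mol; the step told here lies inside that range. With only the electronic barrier of a further step in hand: take off 1.7 kcal/mol, keep 0.2 kcal/mol as margin; at least four of five counted steps lay inside. Here: 23.9 kcal/mol less 1.7 kcal/mol leaves 22.2 kcal/mol, against 22.2 kcal/mol computed: 0.0 kcal/mol apart, inside the margin. The path computed for this step runs through the endo saddle point.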